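`[CH:9]#[N+:4][NH-:2].c1ccc([C:6]#[CH:1])nc1`

The ring of atoms in which the bonds change has five members, C9, N4, N2, C1 and C6, and these atoms come from two molecules: `[CH:9]#[N+:4][NH-:2].c1ccc([C:6]#[CH:1])nc1>>c1ccc(-[c:6]2[cH:9][n:4][nH:2][cH:1]2)nc1`. The step drawn here, read from left to right, is a 1,3-dipolar cycloaddition of a nitrile imine to an alkyne. The nitrile imine `[CH:9]#[N+:4][NH-:2]` is a chain of three heavy atoms: C9 is tied to N4 by a triple bond, N4 carries a formal positive charge, and N2 at the far end of the chain carries a formal negative charge. The alkyne `c1ccc([C:6]#[CH:1])nc1` brings C6 and C1, joined by a triple bond. C9 and N2 each bear one hydrogen. C1 is the terminal alkyne carbon and also bears one hydrogen, while C6 bears a pyridine ring, attached through the ring carbon next to the ring nitrogen. The single product `c1ccc(-[c:6]2[cH:9][n:4][nH:2][cH:1]2)nc1` is a pyrazole with that pyridine ring on C6. Two bonds form: C9-C6 joins the carbon end of the nitrile imine to the substituted alkyne carbon, and N2-C1 joins the nitrogen end to the terminal alkyne carbon. C9-N4 and C6-C1, triple bonds on the reactant side, are drawn as double bonds in the pyrazole. The formal charges on N4 and N2 are gone on the product side.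

Both reaction energies are taken between the separate, relaxed molecules of the two sides, the reactant side's energy being taken off the product side's; throughout this class two molecules become one; energies, geometries and harmonic frequencies alike come from B3LYP-D3(BJ)/def2-SVP, gas phase. For this step the calculation gives a reaction energy of -114.0 kcal/mol in electronic energy and of -106.8 kcal/mol with zero-point energy: its correction is +7.2 kcal/mol. Joining two molecules into one turns part of their free motion into vibrations; each vibration holds zero-point energy even at absolute zero, and the product side carries more of that energy. Whatever the class, over 22,029 computed steps in which two molecules become one, the largest with 28 non-hydrogen atoms, the corrections centre on a median of +4.5 kcal/mol, with four in five between +3.4 kcal/mol and +5.6 kcal/mol; where no class is known, add 4.5 kcal/mol to the electronic reaction energy and keep a margin of 1.1 kcal/mol. That count is mostly of cycloadditions, though, and a whole class of any kind can lie outside its margin. Set apart as this class, 384 counted steps show a median correction of +5.8 kcal/mol, with +5.3 kcal/mol to +7.0 kcal/mol for four in five; the step told here stands over that range. The reaction energy with zero-point energy of a further step of this class is estimated by its electronic reaction energy plus 5.8 kcal/mol, the margin being 1.2 kcal/mol (how far that range reaches from its median); a margin here is on the correction alone, not on the reaction energy's own accuracy. Worked on this step, the rule by the count of molecules gives -109.5 kcal/mol; computed: -106.8 kcal/mol; 2.7 kcal/mol apart, outside the count's margin of 1.1 kcal/mol. By the class's rule the estimate is -114.0 kcal/mol plus 5.8 kcal/mol, or -108.2 kcal/mol: a gap of 1.4 kcal/mol to the computed -106.8 kcal/mol, outside that rule's margin of 1.2 kcal/mol; the nearer estimate is the class's.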